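In `[CH:9]#[N+:8][CH2-:5].C[C:1]#[C:6]c1ccoc1>>C[C:1]1=[C:6](c2ccoc2)[CH2:5][N:8]=[CH:9]1`, a methyl group sits on C1 of the alkyne and a furan ring, joined through a beta carbon, sits on C6; the two ends of the ylide are C9, with one hydrogen, and C5, with two, and N8 stands between them.

The step drawn here, read from left to right, is a 1,3-dipolar cycloaddition of a nitrile ylide to an alkyne.

As drawn, N8 carries a formal positive charge and C5 a formal negative charge, and N8 is triply bonded to C9. The triple bond of the alkyne joins C1 and C6. Two bonds form: C9-C1 links the methine end of the ylide to the methyl-bearing alkyne carbon, and C5-C6 links the methylene end to the furan-bearing alkyne carbon. The five-membered ring of the product is new, built from C1, C6, C5, N8 and C9. In it, C1 and C6 share a double bond, N8 is doubly bonded to C9 and bears no formal charge, and C5 is a neutral methylene carbon between C6 and N8.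

In this class two molecules meet at the saddle point; its barriers here are measured from the separated molecules, at B3LYP-D3(BJ)/def2-SVP, gas phase, on that level's own geometries and harmonic frequencies. The energy that vibrations keep at absolute zero, the zero-point energy, differs between starting point and saddle point: that difference is added to the electronic barrier. This step's barrier goes from 9.4 kcal/mol in electronic energy to 10.5 kcal/mol with zero-point energy: by +1.1 kcal/mol. Among 167 steps of this class the correction runs from +0.5 kcal/mol to +1.2 kcal/mol in four cases of five, with +0.9 kcal/mol as its median; the step told here lies inside that range. An estimate for a further step of the class: its electronic barrier and 0.9 kcal/mol on top, give or take 0.4 kcal/mol; at least four counted steps in five bear that out. The rule's answer for this step is 10.3 kcal/mol, the calculated barrier 10.5 kcal/mol; they part by 0.2 kcal/mol: inside the margin.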